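I start with what is drawn. One molecule is `C[CH2:7][CH3:1]`. C7 carries a methyl group, the hydrogen H7 and the neighbour C1. C1 is a chain end and holds H1. The other molecule is `N[C:8]#[C:6]N`. Here C8 and C6 are joined by a triple bond, and each of them carries one amino group.

Now the products. I find `C[CH:7]=[CH2:1]` and `N/[CH:8]=[CH:6]\N`. Both hydrogens have changed owner. I write the bonds down one at a time. C1-H1 breaks. C7-H7 breaks. C8-H1 forms. C6-H7 forms. Between the two carbons that give up hydrogen, C7-C1 rises to a double bond. Between the two that receive it, C8-C6 drops to a double bond. The amino groups stay where they were, one on C8 and one on C6. The methyl group stays on C7.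

I count the reacting atoms: C1, H1, C8, C6, H7, C7. At the saddle point they form a ring of six atoms. I commit to that as the step.

Next I need an energy, and an energy needs a convention. I fix it now: what follows is electronic energy at B3LYP-D3(BJ)/def2-SVP in the gas phase wherever nothing else is named, with each barrier counted from the separated molecules. The saddle point and the minima on both sides were optimised there, and every other level is a single point on those geometries.

How high is the saddle point above the two molecules? The optimised structures yield a barrier of 41.4 kcal/mol in electronic energy above the separated molecules at B3LYP-D3(BJ)/def2-SVP in the gas phase. And where do the products lie? I get a -16.1 kcal/mol reaction energy in electronic energy between the separate, relaxed molecules of the two sides at B3LYP-D3(BJ)/def2-SVP in the gas phase.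

What does a different level make of the same step? I take the nearest name first, with the same basis set. It returns a barrier of 46.3 kcal/mol in electronic energy above the separated molecules at B3LYP/def2-SVP//B3LYP-D3(BJ)/def2-SVP in the gas phase. Set against the geometry's own level, in electronic energy in the gas phase, the change from B3LYP-D3(BJ)/def2-SVP to B3LYP/def2-SVP//B3LYP-D3(BJ)/def2-SVP raises the barrier, counted from the separated molecules, by 5.0 kcal/mol. For the products I note a -15.2 kcal/mol reaction energy in electronic energy between the separate, relaxed molecules of the two sides at B3LYP/def2-SVP//B3LYP-D3(BJ)/def2-SVP in the gas phase.

On to the next name, and with it the other basis set. The single points put a barrier of 52.0 kcal/mol in electronic energy above the separated molecules at M06-2X/def2-TZVP//B3LYP-D3(BJ)/def2-SVP in the gas phase on the step. Here in electronic energy in the gas phase, the change from B3LYP-D3(BJ)/def2-SVP to M06-2X/def2-TZVP//B3LYP-D3(BJ)/def2-SVP raises the barrier, counted from the separated molecules, by 10.6 kcal/mol. The two sides are separated by a -15.4 kcal/mol reaction energy in electronic energy between the separate, relaxed molecules of the two sides at M06-2X/def2-TZVP//B3LYP-D3(BJ)/def2-SVP in the gas phase.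

One name is left, on that same basis set. The computed result is a barrier of 50.8 kcal/mol in electronic energy above the separated molecules at ωB97M-V/def2-TZVP//B3LYP-D3(BJ)/def2-SVP in the gas phase. The products come with a -17.6 kcal/mol reaction energy in electronic energy between the separate, relaxed molecules of the two sides at ωB97M-V/def2-TZVP//B3LYP-D3(BJ)/def2-SVP in the gas phase. How does this barrier stand against my starting value? I close the comparison: in electronic energy in the gas phase, the change from B3LYP-D3(BJ)/def2-SVP to ωB97M-V/def2-TZVP//B3LYP-D3(BJ)/def2-SVP raises the barrier, counted from the separated molecules, by 9.4 kcal/mol.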